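`CO[C:4](=[O:6])[N-:9][N+:2]#[C:1]c1ccc(Br)cc1`

What has to happen to C1-O6, C1-N2, C4-O6 and N9-C4 in this reaction: `CO[C:4](=[O:6])[N-:9][N+:2]#[C:1]c1ccc(Br)cc1>>CO[c:4]1[o:6][c:1](-c2ccc(Br)cc2)[n:2][n:9]1`? As drawn, from left to right, this step is a ring closure of an N-acyl nitrile imine to a 1,3,4-oxadiazole. The ring closes through the carbonyl oxygen of the alkoxycarbonyl group on nitrogen, not through that group's alkoxy oxygen.

Start with the reactant and walk along its chain. You begin at C1, which carries a phenyl ring with bromine in the para position and is drawn triple-bonded to N2. N2 bears the formal plus charge and is joined to N9, which bears the formal minus charge. N9 holds C4, the carbon of the methoxycarbonyl group, with O6 as its carbonyl oxygen. Which bond is new? C1-O6 forms, and that closes a five-membered ring of C1, N2, N9, C4 and O6. Which bond is lost? None, as drawn. And the bonds around the new one? C4-O6 drops to a single bond, N9-C4 rises to a double bond, and C1-N2 drops from triple to double. In the product the formal charges are gone: C1 now bears O6, N2 and the bromophenyl ring, and C4 bears O6, N9 and the methoxy group.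

On geometries from B3LYP-D3(BJ)/def2-SVP throughout: electronic energies in the gas phase, with barriers from the reactant at its lowest located minimum. From B3LYP-D3(BJ)/def2-SVP to B3LYP-D3(BJ)/def2-TZVP this step's barrier goes from 11.2 kcal/mol to 11.3 kcal/mol: by +0.1 kcal/mol. In its class, 102 steps computed alike, the same change comes to -0.2 kcal/mol in the median and to between -0.8 kcal/mol and -0.1 kcal/mol in eight of ten: this step lies over the upper end of that span. A small median move, -0.2 kcal/mol: the allowance is what to mind; for a next step of this class computed alike, add the class's median to its barrier at B3LYP-D3(BJ)/def2-SVP and allow 0.6 kcal/mol either way for the barrier at B3LYP-D3(BJ)/def2-TZVP: the sum lay that near in eight of ten or more of the steps counted. Taken as it is, this step's barrier at B3LYP-D3(BJ)/def2-SVP misses the one at B3LYP-D3(BJ)/def2-TZVP by 0.1 kcal/mol; with the median added it reads 11.0 kcal/mol and misses by 0.3 kcal/mol: within the allowance; for this one step adding the median widens the miss; that allowance is the span's longer side from the median: a step can lie beyond the end nearer the median and within the allowance. The 102 steps counted do not include this step.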